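Next to the metal this exam answer finds a hydride, a side-on alkene and the ligands that fill the remaining places, all read from the step as drawn: `[RhH:3]<-1(<-[C-]#[O+])(<-[C-]#[O+])(<-[P](C)(C)C)<-[CH:1](=[CH2:4]1)CC(C)(CN[C@H]1[C@H](O)[C@@H](O)[C@@]2(OCC=CCC2)[C@@H](N)C1)C>>[Rh:3](<-[C-]#[O+])(<-[C-]#[O+])([C@@H:1](CC(C)(CN[C@H]1[C@H](O)[C@H]([C@]2(CCC=CCO2)[C@@H](N)C1)O)C)[CH3:4])<-[P](C)(C)C`

The coordinates and energies are those of the neural network potential OrbMol v2. Arrows in the drawing mark ligand atoms that lend electrons to the metal, and arrows from neighbouring carbons stand together for one side-on hold. At the start Rh3 bears trimethylphosphine and two carbon monoxide ligands. The same metal also carries H3, and the alkene carbons C1 and C4 stand beside that hydride. C4 is the terminal carbon of the alkene. C1 carries the long substituent, which runs through a methylene group to a carbon with two methyl groups, then through another methylene group to an amine nitrogen. That nitrogen sits on a carbon ring with two hydroxyl groups and an amino group. This ring shares a spiro carbon with an oxygen ring that holds a second alkene, and that remote alkene stays untouched from start to end.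

As drawn, the step is an insertion of an alkene into a rhodium-hydrogen bond that gives the branched alkyl. As drawn, C4-H3 forms, and Rh3-H3 and Rh3-C4 break. H3 thus travels from the metal to the terminal carbon, while C1 keeps its bond to Rh3 and becomes the alkyl carbon.

The drawing leaves several questions open. How does the alkene lie against the hydride at the outset? The alkene starts turned across the bond from Rh3 to H3 and must line up on the way. How many arrangements around the metal enter the calculation? One arrangement of the ligands was computed.

How far has the hydrogen travelled at the top? Rh3-H3 goes from 1.56 Å at the outset to 1.63 Å at the top. At the top C4-H3 is 1.60 Å, at the finish 1.09 Å. Does the metal still hold both alkene carbons there? Rh3-C4 comes to 2.26 Å at the top, and at the top Rh3-C1 is 2.16 Å. What becomes of the carbon-carbon bond of the alkene? C1-C4 is 1.39 Å at the outset, 1.42 Å at the top and 1.53 Å at the finish. Which angles frame the moving hydrogen? At the top the angle C1-Rh3-H3 comes to 78°, and at the top the angle Rh3-H3-C4 comes to 89°.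

What does the climb cost, and where does the step end? OrbMol v2 imitates ωB97M-V/def2-TZVPD; a small network trained at this level on like steps corrected its electronic energies. Zero-point energy is not part of the electronic energies, while a hydrogen moves in this step. The zero is the first minimum, with gas-phase electronic energy. The path from hydride to alkyl crosses a saddle point 15.5 kcal/mol above the start. A single starting conformer stands behind the barrier. The second minimum sits 1.8 kcal/mol below the first.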